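`C/[CH:9]=[N:6]\[NH:8][CH:3](O)[CH:1](C)O`

A: C3 carries a hydroxyl group and is bonded to N8 and C1. C1 carries a methyl group and a hydroxyl group. C9 carries a methyl group and is doubly bonded to N6, and N8 bears a hydrogen and links N6 to C3.

B: Show me the step as drawn.

A: The reaction is `C/[CH:9]=[N:6]\[NH:8][CH:3](O)[CH:1](C)O>>C[C@@H:9](/[N:6]=[NH+:8]\[CH-:3]O)[C@H:1](C)O`. C3-C1 breaks and C1-C9 forms, so C1 passes from one end of the chain to the other. C9-N6 drops to a single bond. The bond between the two nitrogens is drawn double in the product, with a formal positive charge on N8 and a formal negative charge on C3.

B: Give me the expectation from these structures.

A: The forecaster reasoned that the methyl and hydroxyl groups on C1 would stabilise positive character there as C3-C1 stretched. It reasoned that N8 and the hydroxyl group on C3 would help to carry the electrons left behind. The forecaster concluded that C3-C1 would run ahead of C1-C9.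

B: Now the shape of the path and its height.

A: The path should run in two stages: an extended stage of bond breaking would come first and a rapid collapse of C1 onto C9 would come next. The transition state should be late and should lie close to the product. The forecaster reasoned that a poorly stabilised carbanion and a charge-separated product would drive the barrier up.

B: Then on to the calculation.

A: Here unless something else is named, an energy here is an electronic energy at B3LYP-D3(BJ)/def2-SVP in the gas phase, and a barrier is counted from the minimum at the reactant end of the path. Throughout, bond orders are Wiberg bond orders in the IAO basis.

B: Take C1 and its bonds to C3 and C9.

A: 26% into the stretch of the path in which the bonds change, the electronic energy at B3LYP-D3(BJ)/def2-SVP in the gas phase stands at 67.7 kcal/mol above the minimum at the reactant end of the path; C1-C9 is 2.67 Å long (bond order 0.04), C3-C1 is 2.17 Å long (0.67).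

B: How high is the top of the path?

A: The calculation finds a barrier of 87.0 kcal/mol in electronic energy above the minimum at the reactant end of the path at B3LYP-D3(BJ)/def2-SVP in the gas phase. Beside it stands a barrier of 92.1 kcal/mol in electronic energy above the minimum at the reactant end of the path at ωB97M-V/def2-TZVP//B3LYP-D3(BJ)/def2-SVP in the gas phase. The blind forecast of 48.0 kcal/mol for the barrier in electronic energy above the minimum at the reactant end of the path at B3LYP-D3(BJ)/def2-SVP in the gas phase was 39.0 kcal/mol too low.

B: Where on the path does the transition state lie?

A: The transition state comes at 59% of the stretch of the path in which the bonds change. The blind forecast that the transition state would be late does not hold: judged by how far the bond changes have come, the transition state is central.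

B: Do the two bonds on C1 change together or one after the other?

A: The forecast that C3-C1 would change before C1-C9 along the path holds: along the path C1-C9 lags behind C3-C1. C3-C1 is half changed at 44% of the stretch of the path in which the bonds change, and C1-C9 is half changed at 68% of that stretch.

B: And the form of the profile?

A: The blind forecast that the path would run in two stages does not hold: the path has a single stage.

B: What about C1 beyond the transition state?

A: 76% into the stretch of the path in which the bonds change, the electronic energy at B3LYP-D3(BJ)/def2-SVP in the gas phase stands at 82.5 kcal/mol above the minimum at the reactant end of the path; C1-C9 is 2.14 Å long (bond order 0.58), C3-C1 is 2.75 Å long (0.06). The point at 76% of that stretch is not the path's end: its energy stands 48.2 kcal/mol above the minimum at the product end of the path. The whole step comes with a reaction energy of 34.3 kcal/mol in electronic energy between the minima at the two ends of the path at B3LYP-D3(BJ)/def2-SVP in the gas phase.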